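For the step `CC(=O)[C:3]#[N+:6][N-:4]C.C[C:8](C)=[CH2:7]>>CC(=O)[C:3]1=[N:6][N:4](C)[CH2:7][C:8]1(C)C`, how high is the barrier, how long are the two forming bonds at the transition state, and where on the path does that transition state stand?

The forecaster could see the structures, the bonds that change, the level of theory and the medium; it saw no number of the calculation. As drawn, from left to right, this step is a 1,3-dipolar cycloaddition of a nitrile imine to an alkene. Partner A is `C[N-:4][N+:6]#[C:3]C(C)=O`, which bears C3, N4 and N6, and partner B is `[CH2:7]=[C:8](C)C`, which bears C7 and C8. On partner A, C3 carries the acetyl group and is bound to N6, and N6 is bound to N4, which carries a methyl group. On partner B, C7 is a methylene end and C8 carries two methyl groups. Two bonds form, C3-C8 and N4-C7, and they close a ring of five atoms. C8-C7 drops to a single bond, and C3-N6 drops from a triple to a double bond. The product keeps the acetyl group on C3 and the methyl group on N4.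

The forecaster reasoned that the barrier should depend on orbital overlap and on the distortion needed to bend the dipole. It assumed that C7 should be the nucleophilic end of partner B and that the better electronic pairing would join C7 to C3. Joining C3 to C8 should therefore be an electronic mismatch, and the two methyl groups on C8 should meet the acetyl group on C3. Both effects were expected to raise the barrier above that of an ideal case. The forecaster reasoned that the acetyl group should help by lowering the acceptor orbital of the dipole, and that partner B should be a good donor. It concluded that the step should stay feasible, and it guessed a barrier above the complex of the two partners from this balance. The forecaster reasoned that N4-C7 should develop readily at the unsubstituted methylene end. It reasoned that C3-C8 should stay long because the methyl groups on C8 and the poorer electronic match would hold it back. The forecaster concluded that the transition state should be early because the forming bonds would still be long and the geometry would still resemble two separate pi systems.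

Now the calculation. The level is ωB97M-V/def2-TZVP//B3LYP-D3(BJ)/def2-SVP in the gas phase, the energies are given in electronic energy and a barrier is counted from the complex of the two partners, unless something else is named. The orbitals of each partner come first. Partner A has the HOMO of partner A at -6.5 eV at B3LYP-D3(BJ)/def2-SVP and the LUMO of partner A at -1.6 eV at B3LYP-D3(BJ)/def2-SVP. Partner B has the HOMO of partner B at -6.7 eV at B3LYP-D3(BJ)/def2-SVP and the LUMO of partner B at 0.5 eV at B3LYP-D3(BJ)/def2-SVP. The gap from the HOMO of partner B to the LUMO of partner A at B3LYP-D3(BJ)/def2-SVP, 5.2 eV, is smaller than the gap from the HOMO of partner A to the LUMO of partner B at B3LYP-D3(BJ)/def2-SVP, 7.0 eV.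

Reaching the transition state means deforming both partners. The electronic distortion energy of partner B at B3LYP-D3(BJ)/def2-SVP in the gas phase, 5.1 kcal/mol, is smaller than that of partner A, 14.6 kcal/mol. Their contact brings an electronic interaction energy of -15.1 kcal/mol between the two distorted partners at the transition state at B3LYP-D3(BJ)/def2-SVP in the gas phase. The 14.6 kcal/mol of electronic energy to distort partner A, the 5.1 kcal/mol of electronic energy to distort partner B and the electronic interaction energy of -15.1 kcal/mol between them add up to the barrier of 4.6 kcal/mol in electronic energy above the separated molecules at B3LYP-D3(BJ)/def2-SVP in the gas phase. For the climb out of the complex, the calculation gives a barrier of 14.6 kcal/mol in electronic energy above the complex of the two partners at ωB97M-V/def2-TZVP//B3LYP-D3(BJ)/def2-SVP in the gas phase. The blind forecast of 15.0 kcal/mol for the barrier in electronic energy above the complex of the two partners at ωB97M-V/def2-TZVP//B3LYP-D3(BJ)/def2-SVP in the gas phase was 0.4 kcal/mol too high, which counts as a hit.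

The whole step comes with a reaction energy of -67.3 kcal/mol in electronic energy between the minima at the two ends of the path at ωB97M-V/def2-TZVP//B3LYP-D3(BJ)/def2-SVP in the gas phase. The finished ring serves as the yardstick for the lengths, and it has a C3-C8 distance of 1.53 Å at the product end of the path and an N4-C7 distance of 1.47 Å.

The saddle point between the two ends has a single imaginary frequency of 318i cm-1, and along the path the bonds change in one stage. Take the bond to C8. The optimised structure has a C3-C8 distance of 2.33 Å at the transition state. The forecast of 2.42 Å for C3-C8 was 0.09 Å too long, which counts as a hit. The other new bond has an N4-C7 distance of 2.46 Å. The forecast of 2.18 Å for N4-C7 was 0.28 Å too short. In the motion across the saddle point, C3-C8 makes up 69% of the stretching of the two forming bonds in the imaginary mode, and N4-C7 makes up 31% of the stretching of the two forming bonds in the imaginary mode.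

What remains is the position of the transition state on the path. The charges are IAO charges and the bond orders are of Wiberg's kind, in the IAO basis, at B3LYP-D3(BJ)/def2-SVP. The bond order of C3-C8 at the transition state, 0.23, and that of N4-C7, 0.19, are about the same. Inside the two partners stand C3-N6 with a bond order of 1.95 at the transition state, C8-C7 with a bond order of 1.66 and N4-N6 with a bond order of 1.52. For the progress of the new bonds, C3-C8 has made 24% of its change in bond order, and N4-C7 has made 19% of its change in bond order. On average the two forming bonds stand at 22% of their change in bond order. The blind forecast that the transition state would be early holds: the transition state is early.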